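`N#Cc1cccc(-c2cc[c:4]([N+:3]#[C-:5])cc2)c1`

C4 is a carbon of a benzene ring, and it carries the isocyano group through N3. N3 bears the formal positive charge, and the terminal atom C5 bears the formal negative one. On the ring carbon opposite C4 stands a second benzene ring, and that ring has a cyano group meta to the link between the two rings.

What must change on the way to the product? C4-N3 breaks and C4-C5 forms. N3 and C5 stay joined to each other. The reactant `[C-:5]#[N+:3][c:4]1ccc(-c2cccc(C#N)c2)cc1` becomes `[N:3]#[C:5][c:4]1ccc(-c2cccc(C#N)c2)cc1`, which has a cyano group on C4. As drawn, from left to right, this step is a rearrangement of an isocyanide to a nitrile.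

Where does the geometry of the saddle point come from? It was optimised at B3LYP-D3(BJ)/def2-SVP, as were the minima on both sides. Every other level here is a single point on those geometries.

How high is the saddle point, and what does each level make of it? Unless something else is named, an energy here is an electronic energy at B3LYP-D3(BJ)/def2-SVP in the gas phase, and a barrier is counted from the reactant at its lowest located minimum. On the geometry's own level, the calculation finds a barrier of 42.1 kcal/mol in electronic energy above the reactant at its lowest located minimum at B3LYP-D3(BJ)/def2-SVP in the gas phase. The single points begin with a barrier of 41.8 kcal/mol in electronic energy above the reactant at its lowest located minimum at B3LYP/def2-SVP//B3LYP-D3(BJ)/def2-SVP in the gas phase. The next of them brings a barrier of 37.4 kcal/mol in electronic energy above the reactant at its lowest located minimum at M06-2X/6-311+G(d,p)//B3LYP-D3(BJ)/def2-SVP in the gas phase. The remaining one yields a barrier of 38.4 kcal/mol in electronic energy above the reactant at its lowest located minimum at ωB97X-D/6-311+G(d,p)//B3LYP-D3(BJ)/def2-SVP in the gas phase.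

What separates the two sides of the step? The computed answer starts with a -19.2 kcal/mol reaction energy in electronic energy between the separate, relaxed molecules of the two sides at B3LYP-D3(BJ)/def2-SVP in the gas phase. The single points then show a -19.4 kcal/mol reaction energy in electronic energy between the separate, relaxed molecules of the two sides at B3LYP/def2-SVP//B3LYP-D3(BJ)/def2-SVP in the gas phase. Next comes a -19.6 kcal/mol reaction energy in electronic energy between the separate, relaxed molecules of the two sides at M06-2X/6-311+G(d,p)//B3LYP-D3(BJ)/def2-SVP in the gas phase. The series closes with a -20.8 kcal/mol reaction energy in electronic energy between the separate, relaxed molecules of the two sides at ωB97X-D/6-311+G(d,p)//B3LYP-D3(BJ)/def2-SVP in the gas phase.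

How large is the shift in the barrier from the geometry's own level to each of the others, and which way does it go? Taking the levels in the same order, going from B3LYP-D3(BJ)/def2-SVP to B3LYP/def2-SVP//B3LYP-D3(BJ)/def2-SVP, in electronic energy in the gas phase, moves the barrier, counted from the reactant at its lowest located minimum, by 0.2 kcal/mol, which counts as about the same. Next, going from B3LYP-D3(BJ)/def2-SVP to M06-2X/6-311+G(d,p)//B3LYP-D3(BJ)/def2-SVP, in electronic energy in the gas phase, lowers the barrier, counted from the reactant at its lowest located minimum, by 4.7 kcal/mol. And going from B3LYP-D3(BJ)/def2-SVP to ωB97X-D/6-311+G(d,p)//B3LYP-D3(BJ)/def2-SVP, in electronic energy in the gas phase, lowers the barrier, counted from the reactant at its lowest located minimum, by 3.7 kcal/mol.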